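Start with the nitrone `CC/[CH:4]=[N+:5](/C)[O-:3]`. C4 carries an ethyl group and one hydrogen and stands in a double bond to N5. N5 carries a methyl group and O3, and the formal charges sit on these two atoms: plus on N5, minus on O3. The partner is the alkyne `C[C:7]#[C:1]C(F)F`. Its triple bond joins C7, which carries a methyl group, to C1, which carries a difluoromethyl group. C7 and C1 bear no hydrogen, and the two fluorines sit on the carbon attached to C1.

The step as drawn is `CC/[CH:4]=[N+:5](/C)[O-:3].C[C:7]#[C:1]C(F)F>>CC[C@H:4]1[N:5](C)[O:3][C:1](C(F)F)=[C:7]1C`.

The step drawn here, read from left to right, is a 1,3-dipolar cycloaddition of a nitrone to an alkyne.

Reading the two sides against each other, two bonds form. The new bond C4-C7 joins the carbon with the ethyl group to the alkyne carbon with the methyl group, and the new bond O3-C1 joins the oxygen to the carbon with the difluoromethyl group. C4-N5 drops to a single bond. C7-C1 is a triple bond on the left and a double bond on the right. The ring on the right has five members. Three of them, C4, N5 and O3, come from the nitrone and two, C7 and C1, from the alkyne. In that ring, N5 keeps its methyl group and C4 keeps its ethyl group and its hydrogen, while the ring double bond carries the methyl group on C7 and the difluoromethyl group on C1. The formal charges on N5 and O3 are gone.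

Here the level is B3LYP-D3(BJ)/def2-SVP in the gas phase, energies are told in electronic energy and a barrier is measured from the complex of the two partners, save where something else is named. The bond orders are of Wiberg's kind, in the IAO basis. Along the path the bonds change in one stage.

Where does the transition state lie? The transition state lies at 43% of the stretch of the path in which the bonds change.

How far have the bond changes come there? Judged by how far the bond changes have come at the transition state, 32% on average (under 40% early, over 60% late), the transition state is early; the per cent of the stretch says where it lies on the way, which is another measure.

The pairs to look at are C4 with C7 and O3 with C1. Once 43% of the stretch of the path in which the bonds change lies behind, the electronic energy at B3LYP-D3(BJ)/def2-SVP in the gas phase has come to 18.3 kcal/mol above the complex of the two partners; C4-C7 measures 2.20 Å (bond order 0.33), O3-C1 measures 2.11 Å (0.30).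

How high is the barrier? The calculation sets it at an 18.3 kcal/mol barrier in electronic energy above the complex of the two partners at B3LYP-D3(BJ)/def2-SVP in the gas phase. Beside it stands a 19.9 kcal/mol barrier in electronic energy above the complex of the two partners at ωB97M-V/def2-TZVP//B3LYP-D3(BJ)/def2-SVP in the gas phase.

The bonds to look at again are C4-C7 and O3-C1. Once 100% of the stretch of the path in which the bonds change lies behind, the electronic energy at B3LYP-D3(BJ)/def2-SVP in the gas phase has come to 24.0 kcal/mol below the complex of the two partners; C4-C7 measures 1.57 Å (bond order 0.94), O3-C1 measures 1.44 Å (0.97).

The point at 100% of that stretch is not the path's end: its energy stands 14.6 kcal/mol above the minimum at the product end of the path. The step comes to a -38.6 kcal/mol reaction energy in electronic energy between the minima at the two ends of the path at B3LYP-D3(BJ)/def2-SVP in the gas phase.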